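How high is the barrier for this step, and how far does that number differ from one level of theory to another?

Let us begin with the drawing: `C[Si:3](C)(C)[N:8](c1ccc(Br)cc1)[CH:5]=[O:9]>>C[Si:3](C)(C)[O:9]/[CH:5]=[N:8]/c1ccc(Br)cc1`. On the left, Si3 carries three methyl groups and sits on N8. N8 also bears a bromophenyl ring and C5, and C5 carries one hydrogen and a double bond to O9. On the right, Si3 sits on O9, and C5 is joined to N8 by a double bond. Reading the two sides against each other, Si3-N8 breaks and Si3-O9 forms. In the same step, N8-C5 rises to a double bond and C5-O9 drops to a single bond.

The step drawn here, read from left to right, is a 1,3-shift of a silyl group from nitrogen to oxygen.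

The saddle point between these two structures and the minima on both sides were optimised at B3LYP-D3(BJ)/def2-SVP. The other two levels here, M06-2X/6-31G(d) and ωB97X-D/def2-SVP, are single points on those same geometries. That leaves three open questions. How high does the saddle point stand above the reactant? How far does that height differ when the level changes while the structures stay put? And what energy separates the two ends of the step?

What follows is electronic energy at B3LYP-D3(BJ)/def2-SVP in the gas phase wherever nothing else is named, with each barrier counted from the reactant at its lowest located minimum. Let us take the shift first and the heights after it. In electronic energy in the gas phase, the change from B3LYP-D3(BJ)/def2-SVP to ωB97X-D/def2-SVP//B3LYP-D3(BJ)/def2-SVP moves the barrier, counted from the reactant at its lowest located minimum, by 0.6 kcal/mol, which counts as about the same. Now the heights themselves, level by level. The barrier in electronic energy above the reactant at its lowest located minimum in the gas phase, always with the saddle point and the minima on both sides as optimised at B3LYP-D3(BJ)/def2-SVP, comes to 20.1 kcal/mol at B3LYP-D3(BJ)/def2-SVP, 19.1 kcal/mol at M06-2X/6-31G(d) and 20.7 kcal/mol at ωB97X-D/def2-SVP.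

That leaves the two ends of the step, with the silyl group on nitrogen on one side and on oxygen on the other. The calculation assigns the step a reaction energy of 2.0 kcal/mol in electronic energy between the separate, relaxed molecules of the two sides at B3LYP-D3(BJ)/def2-SVP in the gas phase. Next comes a reaction energy of 0.2 kcal/mol in electronic energy between the separate, relaxed molecules of the two sides at M06-2X/6-31G(d)//B3LYP-D3(BJ)/def2-SVP in the gas phase. Then there is a reaction energy of 3.2 kcal/mol in electronic energy between the separate, relaxed molecules of the two sides at ωB97X-D/def2-SVP//B3LYP-D3(BJ)/def2-SVP in the gas phase.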